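`[CH2:6]=[CH2:5].[H]/N=[C:9](\ON)[NH:3]C`

Student: How high is the barrier for putting ethene into the bond between carbon and nitrogen of this amidine-like molecule, and what do the other levels give for it?

Tutor: Look at the ring in which the bonds change. At the saddle point the reacting atoms C6, C5, N3 and C9 form a ring of four atoms. The alkene `[CH2:6]=[CH2:5]` brings C6 and C5. Its partner `[H]/N=[C:9](\ON)[NH:3]C` brings C9, the carbon that bears the imine nitrogen and the oxygen, and N3, the nitrogen that bears the methyl group. Read the product `[H]/N=[C:9](\ON)[CH2:6][CH2:5][NH:3]C` against these two structures. C6-C9 forms. C5-N3 forms. N3-C9 breaks. C5-C6 drops to a single bond. The two carbons of the alkene now stand as a chain of two methylene groups between C9 and N3, and the product as drawn is an open chain.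

Two questions are open. How high does the saddle point stand above the two separated molecules? What does each of the other levels give on the same set of optimised structures?

A word on conventions comes before any energy: what follows is electronic energy at B3LYP-D3(BJ)/def2-SVP in the gas phase wherever nothing else is named, with each barrier counted from the separated molecules. For the heights, taken level by level, with the saddle point and the minima on both sides kept as optimised at B3LYP-D3(BJ)/def2-SVP, the barrier in electronic energy above the separated molecules in the gas phase comes to 56.9 kcal/mol at B3LYP-D3(BJ)/def2-SVP, 60.8 kcal/mol at M06-2X/def2-TZVP and 60.7 kcal/mol at ωB97M-V/def2-TZVP.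

Now to the shifts against the level of the geometries, in the same order of levels. For the one level, set against B3LYP-D3(BJ)/def2-SVP, M06-2X/def2-TZVP//B3LYP-D3(BJ)/def2-SVP raises the barrier, counted from the separated molecules, by 3.9 kcal/mol, both in electronic energy in the gas phase. For the other level, set against B3LYP-D3(BJ)/def2-SVP, ωB97M-V/def2-TZVP//B3LYP-D3(BJ)/def2-SVP raises the barrier, counted from the separated molecules, by 3.8 kcal/mol, both in electronic energy in the gas phase.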